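`C(=N\Nc1nc(-c2ccccc2)cs1)/c1ccccc1[CH:8]=[O:3].[MnH:7]<-1<-2(<-[C-]#[O+])(<-[C-]#[O+])<-[P:5](CC[NH:4]2CC[P:1]1(C)C)(C)C`

The thiazole ring with its phenyl group, the hydrazone link and the benzene ring that holds this link next to the aldehyde stay untouched on both sides of the step, and N4-H4 stays bonded as well: `C(=N\Nc1nc(-c2ccccc2)cs1)/c1ccccc1[CH:8]=[O:3].[MnH:7]<-1<-2(<-[C-]#[O+])(<-[C-]#[O+])<-[P:5](CC[NH:4]2CC[P:1]1(C)C)(C)C>>[Mn+:7]<-1<-2(<-[C-]#[O+])(<-[C-]#[O+])<-[P:5](CC[NH:4]1CC[P:1]2(C)C)(C)C.C(=N\Nc1nc(-c2ccccc2)cs1)/c1ccccc1[CH2:8][O-:3]`. The step is the shift of a hydride from a pincer complex of manganese to a carbonyl group, as far as the ion pair. By the drawing, C8-H7 forms, and Mn7-H7 breaks. The source of the energies and geometries is OrbMol v2 (a neural network potential). The ligands on Mn7 at the start include two carbon monoxide ligands and an amine pincer with two dimethylphosphino arms. Ethylene bridges join N4 to P1 and to P5, and H7 is the hydride on Mn7. C8 is the aldehyde carbon, bonded to O3 and to the benzene ring. The two molecules form a single complex at the start. The complex was treated as a singlet at all three points.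

The forecaster had the drawing, the kind of step, the method and a note on the starting form, and no number. The forecaster judged the pincer a strong donor and reasoned that H7, though only moderately hydridic, was easily released, with the methyl groups on phosphorus leaving the approach open. It reasoned, probably mistakenly, that the aryl ring activated C8, even with some donation from the hydrazone; conjugation with an aryl ring usually makes an aldehyde carbon less electrophilic. It expected the amine proton H4 to hold O3 from the start, first orienting the carbonyl and then stabilising the developing alkoxide. The forecaster reasoned that this bifunctional grip offset much of the cost of separating charge in the gas phase. It expected a cation and an alkoxide to stay together as a tight pair, with O3 perhaps leaning toward the open site on the metal. It judged that empty site the main penalty and expected the tight contact to pay most of it back, leaving the step only modestly uphill. The forecaster concluded that the barrier was low to moderate and that a slightly uphill step implied a somewhat late saddle point.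

OrbMol v2 approximates ωB97M-V/def2-TZVPD, and a small network taught at this level on like steps corrected the electronic energies. Electronic energies contain no zero-point energy, while a hydrogen moves in this step. The zero is the starting minimum, with gas-phase electronic energy. The hydride shift takes a climb of 3.6 kcal/mol to the saddle point. Just one starting conformer and arrangement of the partners was followed. For the barrier the guess was 11.5 kcal/mol, 7.9 kcal/mol too high. The second minimum sits 1.4 kcal/mol below the first, and the profile lists 5.0 kcal/mol for the reverse step. The guess for the end minus the start, 5.0 kcal/mol, proved 6.4 kcal/mol too high.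

The geometry comes next, beginning with the moving hydride. At the saddle point C8-H7 stands at 1.66 Å. On C8-H7 at the saddle point the forecaster offered 1.55 Å, which is 0.11 Å too short. At the saddle point Mn7-H7 stands at 1.69 Å. For Mn7-H7 at the saddle point the guess was 1.74 Å, 0.05 Å too long. At the transition state the angle Mn7-H7-C8 comes to 149°. The amine proton and the carbonyl group complete the picture around the oxygen. At the saddle point O3···H4 stands at 1.76 Å, and at the saddle point N4-H4 reads 1.03 Å. O3-C8 is 1.24 Å at the transition state. The pincer stays on the metal through its three donor atoms. Mn7-N4 is 2.14 Å at the transition state, and Mn7-P1 comes to 2.24 Å at the saddle. At the transition state Mn7-P5 measures 2.24 Å. In the drawn end, C8 carries the former H7 and the charged O3, and Mn7 carries the pincer and a positive charge. The step ends at an ion pair, in which O3 is held by H4 on N4. Though it is not drawn, at the end H7 is still held by Mn7 as well. No bond lengths are given for the start and the end, as too few were checked.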